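A: Take what the forecaster could see: the drawn structures, the bonds that change, the level, the medium and the question. It could see no number of the calculation. The step on its page was `Brc1ccc([C:3]2=[CH:1][C@H:9]3[CH:6]=[CH:7][C@@H:2]2[CH2:11][CH2:5]3)cc1>>Brc1ccc(-[c:3]2[cH:1][cH:9][cH:6][cH:7][cH:2]2)cc1.[CH2:11]=[CH2:5]`.

B: Read me the left side.

A: The reactant `Brc1ccc([C:3]2=[CH:1][C@H:9]3[CH:6]=[CH:7][C@@H:2]2[CH2:11][CH2:5]3)cc1` is a bicycle with two bridgehead carbons, C9 and C2. Three bridges join them: C1 and C3 with a double bond between them, C6 and C7 with another, and the saturated pair C5 and C11. The bromoaryl group stands on C3, and C3 is bonded to C2.

B: And the right side?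

A: In the drawing C9-C5 and C2-C11 break. C11-C5 rises to a double bond, and those two carbons leave as ethylene, `C=C`. The carbons C1, C2, C3, C6, C7 and C9 end as a benzene ring in `Brc1ccc(-c2ccccc2)cc1`. The step drawn here, read from left to right, is a retro-Diels-Alder loss of an alkene from a bicyclooctadiene to an arene.

B: What did the forecaster make of the two breaking bonds?

A: The forecaster reasoned that both would have to be clearly stretched before the new ring and the ethylene double bond could form. The forecaster expected the aryl group on C3 to help at C2, so C2-C11 should stretch slightly further than C9-C5, but that premise is probably mistaken, as the group conjugates through the C1-C3 double bond towards C9 rather than C2. The forecaster judged that any asymmetry would be small.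

B: And the transition state as a whole?

A: It should be central, by the forecaster's reckoning.

B: And the climb?

A: The forecaster reasoned that the gain of a benzene ring should ease the climb, but it reasoned too that two strong carbon-carbon single bonds would still have to break. The forecaster expected the conjugating aryl group to ease it slightly further. One figure for the barrier was guessed from those points.

B: Now the calculation. What do the bridge bonds start from?

A: The saturated bridge starts from a C9-C5 distance of 1.57 Å at the reactant end of the path and a C2-C11 distance of 1.57 Å.

B: And at the transition state?

A: The optimised structure has a C9-C5 distance of 2.11 Å at the transition state. The forecast of 2.18 Å for C9-C5 came out 0.07 Å too long, which counts as a hit.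

B: The other bridge bond?

A: Beside it stands a C2-C11 distance of 2.09 Å. The forecast of 2.24 Å for C2-C11 came out 0.15 Å too long, which counts as a hit.

B: How far have those two come in bond order?

A: The charges are IAO charges and the bond orders are of Wiberg's kind, in the IAO basis, at B3LYP-D3(BJ)/def2-SVP. The breaking pair shows C9-C5 with a bond order of 0.47 at the transition state and C2-C11 with a bond order of 0.49. C9-C5 stands at 51% of its change in bond order, and C2-C11 stands at 49% of its change in bond order. The two breaking bonds have made 50% of their change in bond order on average. The blind forecast that the transition state would be central holds: the transition state is central.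

B: Do the pair move as one?

A: At the transition state, C9-C5 and C2-C11 are about equally far along, and along the path C9-C5 and C2-C11 change together. The path runs in one stage.

B: What about the bonds that are left?

A: The departing pair of carbons shows C11-C5 with a bond order of 1.42 at the transition state. Around the ring come C9-C1 with a bond order of 1.22, C9-C6 with a bond order of 1.21 and C3-C2 with a bond order of 1.17. The same ring also has C2-C7 with a bond order of 1.21, C1-C3 with a bond order of 1.59 and C7-C6 with a bond order of 1.67.

B: Charges on the two carbons of the ethylene?

A: The calculation has C11 with a charge of -0.23 e at the reactant end of the path and C11 with a charge of -0.27 e at the transition state. Its partner shows C5 with a charge of -0.23 e at the reactant end of the path and C5 with a charge of -0.27 e at the transition state.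

B: That leaves the energies.

A: Unless something else is named, an energy here is an enthalpy at ωB97M-V/def2-TZVP on geometries from B3LYP-D3(BJ)/def2-SVP in the gas phase, and a barrier is counted from the reactant at its lowest located minimum. For the whole step the calculation has a reaction energy of -1.5 kcal/mol in enthalpy between the separate, relaxed molecules of the two sides at ωB97M-V/def2-TZVP//B3LYP-D3(BJ)/def2-SVP in the gas phase.

B: And the climb itself?

A: The calculation arrives at a barrier of 33.1 kcal/mol in enthalpy above the reactant at its lowest located minimum at ωB97M-V/def2-TZVP//B3LYP-D3(BJ)/def2-SVP in the gas phase. The blind forecast of 36.0 kcal/mol for the barrier in enthalpy above the reactant at its lowest located minimum at ωB97M-V/def2-TZVP//B3LYP-D3(BJ)/def2-SVP in the gas phase came out 2.9 kcal/mol too high.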